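`C[C:9]#[N+:1][N-:4]/[C:6](C)=[N:5]/c1ccco1`

We have one bond to make, C9-N5, and no drawn bond to break, and we write the step on the board as `C[C:9]#[N+:1][N-:4]/[C:6](C)=[N:5]/c1ccco1>>C[c:9]1[n:1][n:4][c:6](C)[n:5]1-c1ccco1`. The step drawn here, read from left to right, is a ring closure of an N-imidoyl nitrile imine to a 4H-1,2,4-triazole. Let us read the left side slowly. C9 carries a methyl group and is drawn triple to N1, which bears the formal plus charge. Next to it, N4 bears the formal minus charge and is joined to C6. C6 carries the second methyl group and is drawn double to N5, and N5 carries the furan ring. Walking along the chain from C9 we pass N1, N4 and C6 and arrive at N5, so the new bond joins the two ends of that chain. The right side holds a five-membered ring of three nitrogens and two carbons, and it shows no formal charges. The two methyl groups stay where they were, on C9 and C6, and the furan ring stays on N5. Besides C9-N5, we keep our eyes on C9-N1, N4-C6 and C6-N5, which lie in the new ring as well. The drawings tell us what is joined to what; the energies and the geometry along the way are still open.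

For the path that comes now, energies are given in electronic energy at B3LYP-D3(BJ)/def2-SVP in the gas phase, unless something else is named, and a barrier is counted from the minimum at the reactant end of the path. The bond orders are of Wiberg's kind, in the IAO basis and the charges are IAO charges. The path has a single stage.

Where does the transition state lie? The transition state comes at 16% of the stretch of the path in which the bonds change. Now to C9 and N5: 16% into the stretch of the path in which the bonds change, the electronic energy at B3LYP-D3(BJ)/def2-SVP in the gas phase stands at 5.8 kcal/mol above the minimum at the reactant end of the path; C9-N5 is 2.45 Å long (bond order 0.17). How high is the barrier? The calculation gives a barrier in electronic energy above the minimum at the reactant end of the path at B3LYP-D3(BJ)/def2-SVP in the gas phase that comes to 5.8 kcal/mol. Beside it stands a barrier in electronic energy above the minimum at the reactant end of the path at ωB97M-V/def2-TZVP//B3LYP-D3(BJ)/def2-SVP in the gas phase that comes to 4.2 kcal/mol. How far has the bond change come at the transition state? Judged by how far the bond change has come at the transition state, 11% (under 40% early, over 60% late), the transition state is early; the per cent of the stretch says where it lies on the way, which is another measure.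

At what point of the stretch does C9-N5 reach the middle of its change? C9-N5 reaches half of its change at 56% of the stretch of the path in which the bonds change. We stay with C9-N5: 76% into the stretch of the path in which the bonds change, the electronic energy at B3LYP-D3(BJ)/def2-SVP in the gas phase stands at 14.5 kcal/mol below the minimum at the reactant end of the path; C9-N5 is 1.73 Å long (bond order 0.85). The point at 76% of that stretch is not the path's end: its energy stands 32.5 kcal/mol above the minimum at the product end of the path. The step as drawn has a reaction energy of -47.0 kcal/mol in electronic energy between the minima at the two ends of the path at B3LYP-D3(BJ)/def2-SVP in the gas phase. This step's reaction energy is better taken from ωB97M-V/def2-TZVP, which on the same geometries gives -56.7 kcal/mol.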